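`[Pd+:4]<-1(<-[P:5](CC[P:2]1(C)C)(C)C)[CH2:1][CH2:6]c1cc2cc(C(OCC)=O)oc2c(c1)Cl`

Our organic partner is an alkyl chain held on Pd4 through C1, and the next carbon along, C6, carries a benzofuran. The ethyl ester sits on the furan ring beside its oxygen, and the chlorine sits on the benzene ring beside the carbon that bears that oxygen. Here is the step on our board: `[Pd+:4]<-1(<-[P:5](CC[P:2]1(C)C)(C)C)[CH2:1][CH2:6]c1cc2cc(C(OCC)=O)oc2c(c1)Cl>>[PdH+:4]<-1<-2(<-[CH2:1]=[CH:6]2c2cc(Cl)c3oc(C(=O)OCC)cc3c2)<-[P:2](C)(CC[P:5]1(C)C)C`. What happens here is the loss of a beta hydrogen from a cationic palladium alkyl to the metal. An arrow in the drawing marks a ligand atom that lends electrons to the metal, and arrows from neighbouring carbons stand together for one side-on hold. Both geometries and energies stem from OrbMol v2 (a neural network potential). Now we read off what sits on the metal. At the start Pd4 holds bis(dimethylphosphino)ethane. It is not drawn, but at the start H6 and C6 are already held by Pd4, an agostic contact. At the start C1 stands across Pd4 from P2, at the end the former H6 from P5, and no rearranged form was examined. In the drawing Pd4-H6 forms while C6-H6 breaks; C6 joins Pd4 as part of the bound alkene.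

A forecaster went first, and it saw the drawing, the type of step and a note on the start, and no number. It reasoned that the start was already far along the path, with H6 leaning on Pd4 and C6-H6 stretched, which left only a shift of H6 within a tight ring, with no ligand lost and the chelate holding its bite, and it looked for a small barrier. It judged that the donating phosphines made Pd4 electron-rich, which helped break C6-H6 by back-donation into its antibonding orbital, yet hydride opposite a strong donor looked like a strained pairing and the agostic start looked well stabilised, so it placed the end slightly uphill. It credited the aryl group on C6 with trimming that climb, as the new double bond joined the ring's conjugation and the chlorine and ester made the alkene a better acceptor, but it took the substituted alkene carbon to hold less well to the metal and stayed with a mildly uphill step. From that it pictured a product-like saddle point lying only slightly above the end. It wanted Pd4-H6 almost a full hydride bond, just longer than in the product, and C6-H6 well stretched, about midway between the agostic contact and the nonbonded separation of the product.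

Now we turn to the calculation and set the forecast beside it, taking the moving hydrogen first. C6-H6 goes from 1.19 Å before the step to 1.69 Å in the transition state. On C6-H6 in the transition structure the forecaster gave 1.52 Å, which is 0.17 Å too short. At the saddle point Pd4-H6 is 1.60 Å, after the step 1.57 Å. The forecast of 1.63 Å for Pd4-H6 at the saddle point came out 0.03 Å too long. Next we follow the chain as the alkene takes shape on the metal. Before the step Pd4-C6 is 2.33 Å, at the saddle point 2.29 Å. Pd4-C1 is 2.03 Å before the step, 2.14 Å in the transition structure and 2.32 Å after the step. C1-C6 is 1.50 Å before the step, 1.41 Å in the transition structure and 1.36 Å after the step. We finish the geometry with the phosphorus atoms of the chelate. Before the step Pd4-P2 is 2.35 Å, at the transition state 2.29 Å, after the step 2.24 Å. At the transition state Pd4-P5 is 2.32 Å; it is 2.25 Å before the step and 2.38 Å after the step.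

That leaves the energies, and we write down their level before any value. OrbMol v2 was fitted to ωB97M-V/def2-TZVPD, and a small network trained at that level on similar steps corrected its electronic energies. The whole is a singly charged cation, treated without a counterion. Energies are gas-phase electronic energy, measured from the starting form. On our board the step takes a climb of 4.1 kcal/mol to the saddle point. The barrier belongs to one initial conformer. For the barrier the guess was 4.5 kcal/mol, 0.4 kcal/mol too high. The step ends 1.0 kcal/mol below its start. For the end minus the start the forecast was 3.0 kcal/mol, 4.0 kcal/mol too high. Zero-point energy is not part of the electronic energies, and a hydrogen moves in this step.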